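Which of the two new carbon-nitrogen bonds is the shorter at the saddle point? The step as drawn is `c1n(-c2ccc(cc2)C(/C=C/c2cc(c(OC[C:9]#[CH:6])cc2)OC)=O)ccn1.c1(ccc(cc1)F)C[N:1]=[N+:7]=[N-:5]>>c1cc(C(=O)/C=C/c2ccc(c(OC)c2)OC[c:9]2[cH:6][n:1]([n:7][n:5]2)Cc2ccc(F)cc2)ccc1-n1ccnc1`. In kind, the step is a cycloaddition of an azide to a terminal alkyne that gives the 1,4-triazole.

Start with the labels. In the substrate, C9 and C6 are the two alkyne carbons. C6 carries a hydrogen, and C9 carries the methylene group that ties the alkyne through oxygen to the benzene ring with the methoxy group. The enone and the imidazole ring belong to the same molecule, on atoms outside the bonds that change. In the fluorobenzyl azide, N1 carries the benzylic methylene group, N7 is the central nitrogen with the formal positive charge, and N5 is the terminal nitrogen with the formal negative charge and no substituent.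

The bonds that form are C6-N1 and C9-N5. Nothing drawn breaks: in the product, C6 is joined to C9, N1 to N7 and N7 to N5, all inside the triazole ring. Each new bond pairs an atom that carries a substituent with an atom that carries none. What does that pairing look like at the transition state, and how much bond is there? Both energies and geometries rest on a neural network potential, OrbMol v2. The potential stands in for ωB97M-V with def2-TZVPD. Geometries and energies both include a correction from a small network taught on like steps at the potential's target DFT level.

Take the distances. In the optimised saddle point, C6-N1 at the saddle, 2.08 Å, is shorter than C9-N5, 2.21 Å. Beside these stand C6-N1 measuring 1.35 Å at the product end and C9-N5 measuring 1.36 Å at the path's product end.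

How much bond do those distances carry? For the next numbers, charges and Wiberg bond orders come from GFN2-xTB. The computation gives a bond order of 0.28 for C6-N1 at the saddle point and a bond order of 0.26 for C9-N5. The alkyne carbons show a bond order of 2.57 for C6-C9. The azide chain shows a bond order of 1.45 for N1-N7 and a bond order of 2.12 for N7-N5.

That leaves the energy. For the numbers to come, the scale is gas-phase electronic energy, from the complex of both partners. How high is the step? The calculation puts it at an activation barrier of 24.0 kcal/mol. And where does it finish? The triazole product comes with an energy of reaction of -69.7 kcal/mol from one end of the path to the other. The barrier starts from one arrangement and conformer of the partners, and a lower one may exist.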